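In `CCOc1cccc(-[n:3]2[n:6][n:7][c:9](C)[n:5]2)c1>>CCOc1cccc([N-:3][N+:5]#[C:9]C)c1.[N:6]#[N:7]`, the bonds that have to be broken are C9-N7 and N3-N6, and no bond forms between atoms that were unbonded. Two further bonds change as drawn: C9-N5 and N6-N7 each appear as triple bonds on the right-hand side. The step drawn here, read from left to right, is a loss of dinitrogen from a 2,5-disubstituted tetrazole to a nitrile imine. The reactant `CCOc1cccc(-n2nnc(C)n2)c1` consists of a five-membered ring of four nitrogen atoms and one carbon atom, with a benzene ring attached through one of those nitrogens. In labelled form, `CCOc1cccc(-[n:3]2[n:6][n:7][c:9](C)[n:5]2)c1`, the ring runs N3, N6, N7, C9, N5 and back to N3. N3 carries the aryl group, a phenyl ring with an ethoxy group in the meta position relative to N3. C9 carries a methyl group. N6, N7 and N5 carry no substituent. The two substituted ring atoms are therefore separated on one side by N5 alone and on the other by the pair N6 and N7. The two bonds that break are the two that tie this pair to the rest of the ring: C9-N7 on the carbon side and N3-N6 on the side of the nitrogen bearing the aryl group. With both broken, N6 and N7 leave as `[N:6]#[N:7]`, the neutral molecule in which N6-N7 is drawn as a triple bond. The remaining atoms of the ring make up the open chain of `CCOc1cccc([N-:3][N+:5]#[C:9]C)c1`. In it, N3 stays attached to the aryl group and to N5, and N5 stays attached to C9. As drawn, N3 bears a formal negative charge and N5 a formal positive charge, with C9-N5 as the triple bond, and the molecule is neutral overall. The methyl group stays on C9, and the ethoxy group stays in its place on the benzene ring. No hydrogen atom moves. Of the five atoms of the original ring, three stay in the chain and two leave, so one molecule becomes two. How high is the climb from the tetrazole, and how far have C9-N7 and N3-N6 come at the saddle point? Counted from the minimum at the reactant end of the path, the energies are electronic, at B3LYP-D3(BJ)/def2-SVP in the gas phase; how far a bond has come is measured by the share made of its change in Wiberg bond order from end to end of the path. The step has a barrier of 39.7 kcal/mol and a reaction energy of +18.9 kcal/mol. At the saddle point C9-N7 measures 1.78 Å (bond order 0.54) and N3-N6 measures 2.18 Å (bond order 0.31). 68%: so far, on the mean, the two breaking bonds have come at the saddle point; over 74 steps of the class, computed alike, the median is 68%, and the middle eight tenths run from 67% to 71%: this step lies at that median. Of these steps the half with a reaction energy of +20.4 kcal/mol or under has its saddle points at a median of 68%, the other half at 69%: within a point of each other: in this class the two halves do not part; this step is of the less uphill half. Three classes computed alike, in the order of their median reaction energies, each with that median and with the median of how far the bonds have come at its saddle points: 165 steps of the kind a Curtius rearrangement: -47.7 kcal/mol, 35%; 299 steps of the kind a 1,3-dipolar cycloaddition of a sulfine (a thiocarbonyl oxide) to an alkene: -30.6 kcal/mol, 37%; this step's own class, 74 steps: +20.4 kcal/mol, 68%. In this step's class the bonds have come within 3 points of the class's median in eight of ten or more of the steps: so much to allow for on a next step of the class. At the more reliable ωB97M-V/def2-TZVP the median reaction energy for the Curtius rearrangement would be about -56 kcal/mol in place of -47.7 kcal/mol. At ωB97M-V/def2-TZVP the median reaction energy for the 1,3-dipolar cycloaddition of a sulfine to an alkene would be about -27 kcal/mol in place of -30.6 kcal/mol.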